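Start with what sits on the reacting atoms in `COC[N:6]=[N+:4]=[N-:7].CN(C)[C:8]#[C:2]C>>COC[n:6]1[n:4][n:7][c:8](N(C)C)[c:2]1C`. N6 carries the methoxymethyl group, N4 stands between N6 and N7, and N7 is the bare end of the chain. On the other molecule, C8 carries the dimethylamino group and C2 carries a methyl group. As drawn, from left to right, this step is a 1,3-dipolar cycloaddition of an azide to an alkyne. Partner A is `COC[N:6]=[N+:4]=[N-:7]`, which bears N4, N6 and N7, and partner B is `C[C:2]#[C:8]N(C)C`, which bears C2 and C8. Two new bonds form, N6-C2 and N7-C8. The product is a five-membered ring of three nitrogens and two carbons.

What can be argued from this drawing alone? The forecaster reasoned that the dimethylamino group would push electron density onto C2 and would leave C8 the electrophilic carbon. The forecaster mistook N7 for the electron-rich end of the azide and N6 for the electron-poor end, though in an azide the substituted nitrogen, here N6, is the electron-rich end. On that mistaken premise N7 meeting C8 should be a good match, while the forecaster judged N6 meeting C2 a poorer one; in fact both pairings are mismatched. The forecaster concluded that the N7-C8 bond would lead at the transition state. One would then expect N7-C8 to be the shorter contact and N6-C2 the longer one. The forecaster judged the barrier by balancing the supposed good match against the poor one.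

Those are arguments, so what has to be known next? First, the distances: the optimised saddle point has 2.18 Å for N6-C2 and 2.23 Å for N7-C8 at the transition state. The forecast of 2.30 Å for N6-C2 turned out 0.12 Å too long, which counts as a hit. As for N7-C8, the forecast of 2.15 Å for N7-C8 turned out 0.08 Å too short, which counts as a hit.

Two distances still leave a question open: how much bond is there at this point? By bond order is meant the Wiberg bond order in the IAO basis, by charge the IAO charge, at B3LYP-D3(BJ)/def2-SVP. The bond order of N6-C2 at the transition state, 0.28, and that of N7-C8, 0.28, are about the same. N6-C2 stands at 23% of its change in bond order at the transition state, and N7-C8 stands at 21% of its change in bond order. Which bond is further along, then? The blind forecast that N7-C8 would be further along than N6-C2 at the transition state does not hold: N6-C2 and N7-C8 are about equally far along at the transition state. The calculation assigns a synchronicity of 0.95 at the transition state. Could one bond still run ahead elsewhere on the path? Along the path N6-C2 and N7-C8 change together, and the path runs in one stage. How far from the start does the saddle point lie? On average the two forming bonds stand at 22% of their change in bond order at the transition state, and the transition state is early.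

What motion carries the structure across? The saddle point has a single imaginary frequency of 419i cm-1. N6-C2 makes up 38% of the stretching of the two forming bonds in the imaginary mode, and N7-C8 makes up 62% of the stretching of the two forming bonds in the imaginary mode. Which pair of frontier orbitals stands closer? The gap from the HOMO of partner A to the LUMO of partner B at B3LYP-D3(BJ)/def2-SVP, 8.8 eV, is larger than the gap from the HOMO of partner B to the LUMO of partner A at B3LYP-D3(BJ)/def2-SVP, 4.4 eV.

Only now comes the question of height. Unless something else is named, an energy here is an electronic energy at ωB97M-V/def2-TZVP on geometries from B3LYP-D3(BJ)/def2-SVP in the gas phase and a barrier is counted from the complex of the two partners. The calculation arrives at a barrier that comes to 28.4 kcal/mol in electronic energy above the complex of the two partners at ωB97M-V/def2-TZVP//B3LYP-D3(BJ)/def2-SVP in the gas phase. On the height of the saddle point, the blind forecast of 17.0 kcal/mol for the barrier in electronic energy above the complex of the two partners at ωB97M-V/def2-TZVP//B3LYP-D3(BJ)/def2-SVP in the gas phase turned out 11.4 kcal/mol too low. Does a polar continuum alter the picture? The barrier, counted from the complex of the two partners, moves by 0.4 kcal/mol on the way from the gas phase into the SMD (solvation model based on density) continuum model of acetonitrile, at B3LYP-D3(BJ)/def2-SVP, in electronic energy: the two values count as about the same.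

Where does the step end? The path closes with a reaction energy that comes to -69.2 kcal/mol in electronic energy between the minima at the two ends of the path at ωB97M-V/def2-TZVP//B3LYP-D3(BJ)/def2-SVP in the gas phase.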